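Which bonds change in this step, and what stands on each side of it?

Take the step as drawn: `COC(=O)[C:6]1=[CH:1][C@H:7]2[C@@](C)(SC)C[C@@H:3]1[O:8][C:4]2=O>>COC(=O)[C:6]1=[CH:3]C[C@](C)(SC)[CH:7]=[CH:1]1.O=[C:4]=[O:8]`.

The step drawn here, read from left to right, is a retro-Diels-Alder loss of carbon dioxide from the bicyclic adduct of a 2-pyrone and an alkene.

Start with the groups at the reacting atoms. C6 carries the methyl ester group and is joined by a double bond to C1, which bears one hydrogen. C3 and C7 are the two bridgehead carbons, and each bears one hydrogen. A methylene group stands next to C3. Next to C7 stands a quaternary carbon that carries a methyl group and a methylthio group. C4 is a carbonyl carbon bonded to C7 and to O8, and O8 is bonded to C3.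

The left side is one molecule: a six-membered carbon ring, bridged across by an oxygen and a carbonyl carbon. The right side is two molecules. One is a six-membered carbon ring with two double bonds linked through a single bond, and the other is carbon dioxide.

Two bonds break: C7-C4 and C3-O8. Both links of the bridge to the carbon ring are lost, and C4, O8 and the carbonyl oxygen make up the carbon dioxide, in which O8-C4 rises to a double bond. In the ring, C7-C1 rises to a double bond. C6-C3 also rises to a double bond, and C1-C6 drops to a single bond. C3 and C7 are drawn as stereocentres on the left; on the right, each is a doubly bonded ring carbon with one hydrogen.

A single level serves throughout, B3LYP-D3(BJ)/def2-SVP in the gas phase, for geometries and harmonic frequencies too; each reaction energy is the difference between the separate, relaxed molecules of the two sides: what the product side has, less what the reactant side has; the class is one in which one molecule becomes two; each species counts as an ideal gas at 1 atm, 298.15 K.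

This step has an electronic reaction energy of -5.4 kcal/mol; in free energy it stands at -19.7 kcal/mol: a correction of -14.3 kcal/mol.

-11.9 kcal/mol is the entropy term by itself: splitting one molecule into two trades vibration for translation and rotation; the rest of the correction, -2.4 kcal/mol, is zero-point energy and thermal enthalpy.

Whatever the class, over 8,144 computed steps in which one molecule becomes two, the largest with 24 non-hydrogen atoms, the corrections have their median at -15.1 kcal/mol; -17.1 kcal/mol to -13.3 kcal/mol holds four in five; so a step of no known class is estimated by its electronic reaction energy less 15.1 kcal/mol, with 2.0 kcal/mol as the margin. That margin comes from the steps counted, most of which lose a small molecule, and does not hold for every class: many steps that split a molecule take off about 18 kcal/mol.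

In this class by itself 384 steps are counted: a median correction of -15.2 kcal/mol, with four in five from -15.6 kcal/mol to -14.8 kcal/mol; this step's own correction lies over that range.

On a further step of the class the estimate of the reaction energy in free energy is its electronic reaction energy less 15.2 kcal/mol, give or take 0.4 kcal/mol (how far that range reaches from its median); the two margins come from how far the corrections scatter; the error of the level itself is in neither.

For this step the coarser estimate is -20.5 kcal/mol, the computed value -19.7 kcal/mol: 0.8 kcal/mol away, inside the coarser rule's margin of 2.0 kcal/mol.

Worked with the class's median, -5.4 kcal/mol less 15.2 kcal/mol comes to -20.6 kcal/mol, 0.9 kcal/mol from the computed -19.7 kcal/mol, outside the class's margin of 0.4 kcal/mol; here the coarser rule comes nearer.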